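What does the barrier of the step `O=C1CC[N+:4](=[CH2:2])[N-:3]1.C1C[C:7](=[O:6])CCO1>>O=C1CC[N:4]2[CH2:2][O:6][C:7]3(CCOCC3)[N:3]12` mean, given that one saddle point can be quoted as several different numbers?

Two bonds form, C2-O6 and N3-C7. C2-N4 drops to a single bond, and O6-C7 drops to a single bond. One partner, `[CH2:2]=[N+:4]1CCC(=O)[N-:3]1`, carries a formal positive charge on N4 and a formal negative charge on N3. The other partner is the ketone `[O:6]=[C:7]1CCOCC1`, with its carbonyl group at C7. This ketone is a six-membered ring with an oxygen atom opposite the carbonyl group. The product `O=C1CCN2COC3(CCOCC3)N12` carries neither formal charge. The step drawn here, read from left to right, is a 1,3-dipolar cycloaddition of an azomethine imine to a carbonyl group.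

Two questions are open. How high is the climb from the separated molecules to the saddle point? And how far does that number move with the kind of energy, the level and the medium?

The level is ωB97M-V/def2-TZVP//B3LYP-D3(BJ)/def2-SVP in the gas phase, the energies are given in electronic energy and a barrier is counted from the separated molecules, unless something else is named. Start from the bare electronic energy, where the calculation finds a barrier that comes to 5.1 kcal/mol in electronic energy above the separated molecules at ωB97M-V/def2-TZVP//B3LYP-D3(BJ)/def2-SVP in the gas phase. With the zero-point term included, the step shows a barrier that comes to 7.2 kcal/mol in electronic energy with zero-point energy above the separated molecules at ωB97M-V/def2-TZVP//B3LYP-D3(BJ)/def2-SVP in the gas phase. Enthalpy is the next kind, and here the step has a barrier that comes to 6.4 kcal/mol in enthalpy above the separated molecules at ωB97M-V/def2-TZVP//B3LYP-D3(BJ)/def2-SVP in the gas phase.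

The free energy of activation is the difference in Gibbs free energy between the saddle point and the starting molecules, each in its standard state at a given temperature. For this step it gives a barrier that comes to 21.9 kcal/mol in free energy (harmonic, 1 atm) above the separated molecules at ωB97M-V/def2-TZVP//B3LYP-D3(BJ)/def2-SVP in the gas phase. For comparison, going from electronic energy to free energy (harmonic, 1 atm) at B3LYP-D3(BJ)/def2-SVP in the gas phase raises the barrier, counted from the separated molecules, by 16.8 kcal/mol. A separate treatment of the low modes brings a barrier that comes to 21.7 kcal/mol in free energy (low modes after Grimme, 1 atm) above the separated molecules at ωB97M-V/def2-TZVP//B3LYP-D3(BJ)/def2-SVP in the gas phase. Moving to the other standard state brings a barrier that comes to 20.0 kcal/mol in free energy (harmonic, 1 M) above the separated molecules at ωB97M-V/def2-TZVP//B3LYP-D3(BJ)/def2-SVP in the gas phase. Both choices at once bring a barrier that comes to 19.8 kcal/mol in free energy (low modes after Grimme, 1 M) above the separated molecules at ωB97M-V/def2-TZVP//B3LYP-D3(BJ)/def2-SVP in the gas phase.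

Now keep the geometries and change the method. Side by side, the barrier in electronic energy above the separated molecules in the gas phase, always with the saddle point and the minima on both sides as optimised at B3LYP-D3(BJ)/def2-SVP, comes to 3.1 kcal/mol at B3LYP-D3(BJ)/def2-SVP, 11.6 kcal/mol at B3LYP/6-31G(d), 4.8 kcal/mol at M06-2X/6-311+G(d,p), 3.3 kcal/mol at ωB97X-D/def2-SVP and 5.1 kcal/mol at ωB97M-V/def2-TZVP. Taken one method at a time, with B3LYP-D3(BJ)/def2-SVP as the reference, B3LYP/6-31G(d)//B3LYP-D3(BJ)/def2-SVP gives a barrier, counted from the separated molecules, that is 8.5 kcal/mol higher, in electronic energy in the gas phase. In the next comparison, with B3LYP-D3(BJ)/def2-SVP as the reference, M06-2X/6-311+G(d,p)//B3LYP-D3(BJ)/def2-SVP gives a barrier, counted from the separated molecules, that is 1.7 kcal/mol higher, in electronic energy in the gas phase. In the remaining comparison, with B3LYP-D3(BJ)/def2-SVP as the reference, ωB97X-D/def2-SVP//B3LYP-D3(BJ)/def2-SVP moves the barrier, counted from the separated molecules, by no more than 0.2 kcal/mol, in electronic energy in the gas phase: the two values count as about the same.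

Last comes the medium: does a continuum around the molecules move the barrier? The barrier, counted from the separated molecules, rises by 6.9 kcal/mol on the way from the gas phase into a conductor-like polarizable continuum model of acetonitrile, at B3LYP-D3(BJ)/def2-SVP, in electronic energy, and the barrier, counted from the separated molecules, rises by 6.6 kcal/mol on the way from the gas phase into the SMD (solvation model based on density) continuum model of acetonitrile, at B3LYP-D3(BJ)/def2-SVP, in electronic energy. For the second solvent, the barrier, counted from the separated molecules, rises by 3.6 kcal/mol on the way from the gas phase into a conductor-like polarizable continuum model of toluene, at B3LYP-D3(BJ)/def2-SVP, in electronic energy, and the barrier, counted from the separated molecules, rises by 3.7 kcal/mol on the way from the gas phase into the SMD (solvation model based on density) continuum model of toluene, at B3LYP-D3(BJ)/def2-SVP, in electronic energy.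

The step has a reaction energy of -15.6 kcal/mol in electronic energy between the minima at the two ends of the path at ωB97M-V/def2-TZVP//B3LYP-D3(BJ)/def2-SVP in the gas phase. It also shows a reaction energy of -10.1 kcal/mol in electronic energy between the minima at the two ends of the path at B3LYP-D3(BJ)/def2-SVP in the gas phase.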